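Let me start with what is drawn. One molecule is `CC(=O)/[CH:4]=[N+:7](\C)[CH2-:2]`. C4 carries an acetyl group and one hydrogen. N7 carries a methyl group and is drawn with a plus sign. C2 is a methylene end, bonded to N7 and drawn with a minus sign. The other molecule is `N#C/[CH:6]=[CH:8]/C#N`. C6 and C8 are joined by a double bond, and each of them carries one cyano group and one hydrogen. The two alkene carbons bear the same group. The two carbon ends of the molecule with N7 differ: an acetyl group at C4, hydrogens alone at C2.

Now the other side of the arrow, `CC(=O)[C@H:4]1[N:7](C)[CH2:2][C@H:8](C#N)[C@H:6]1C#N`. The product holds a five-membered ring with one nitrogen in it. Going round that ring I meet C4, N7, C2, C8 and C6. The acetyl group is still on C4, the methyl group on N7, and the cyano groups on C6 and C8. C4-C6 is a new bond. C2-C8 is a new bond. C6-C8 drops to a single bond, and so does C4-N7. Three ring carbons, C4, C6 and C8, have a drawn configuration in the product.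

The step drawn here, read from left to right, is a 1,3-dipolar cycloaddition of an azomethine ylide to an alkene.

What is open? How high is the barrier? Where on the path does the transition state lie? How many stages does the path have? Do the two new bonds change together or one after the other? And how much energy lies between the two ends of the path?

I need a yardstick for the bonds. Bond orders are Wiberg bond orders in the IAO basis and charges are IAO charges. I need one for the energies too. The level is B3LYP-D3(BJ)/def2-SVP in the gas phase and the energies are given in electronic energy, unless something else is named; a barrier is counted from the complex of the two partners.

I look at the two carbon pairs that have to join, C4 with C6 and C2 with C8. At 25% of the stretch of the path in which the bonds change the electronic energy at B3LYP-D3(BJ)/def2-SVP in the gas phase is 1.5 kcal/mol above the complex of the two partners, with C4-C6 at 2.44 Å (bond order 0.24), C2-C8 at 2.36 Å (0.28).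

Next, the top of the climb. Where does it stand? The transition state comes at 26% of the stretch of the path in which the bonds change. Judged by how far the bond changes have come, the transition state is early. How high is it? The calculation finds a barrier of 1.5 kcal/mol in electronic energy above the complex of the two partners at B3LYP-D3(BJ)/def2-SVP in the gas phase. Beside it stands a barrier of 1.3 kcal/mol in electronic energy above the complex of the two partners at ωB97M-V/def2-TZVP//B3LYP-D3(BJ)/def2-SVP in the gas phase.

Now the shape of the whole path. How many stages are there? The path runs in one stage.

Then the two new bonds, each on its own. Where along the stretch does each one reach its midpoint? C4-C6 is half changed at 57% of the stretch of the path in which the bonds change, and C2-C8 is half changed at 45% of that stretch.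

I go on to the closing part of the stretch and look at the same two carbon pairs again. At 99% of the stretch of the path in which the bonds change the electronic energy at B3LYP-D3(BJ)/def2-SVP in the gas phase is 27.6 kcal/mol below the complex of the two partners, with C4-C6 at 1.71 Å (bond order 0.84), C2-C8 at 1.60 Å (0.91). At 99% of that stretch the path is not yet at its end: the energy there lies 6.8 kcal/mol above the minimum at the product end of the path. The step has a reaction energy of -34.4 kcal/mol in electronic energy between the minima at the two ends of the path at B3LYP-D3(BJ)/def2-SVP in the gas phase. On the same geometries the more reliable ωB97M-V/def2-TZVP gives this step a reaction energy of -47.3 kcal/mol.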